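As drawn in `CO[C:9](=[O:3])[N-:2][N+:1]#[C:8]C(F)(F)F>>CO[c:9]1[o:3][c:8](C(F)(F)F)[n:1][n:2]1`, a trifluoromethyl group sits on C8 and a methoxy group on C9. The reactant is an open chain: C8 is triply bonded to N1, which carries a positive formal charge; N1 is singly bonded to N2, which carries a negative formal charge; and N2 is singly bonded to C9, the carbon of a carbonyl group whose oxygen is O3. The carbonyl oxygen O3 attacks C8, and C8-O3 forms. This is the one new bond of the step, and it closes the chain on itself. In the same step the bonding changes along the chain: C9-O3 drops to a single bond, N2-C9 rises to a double bond, and the triple bond C8-N1 becomes a double bond. The product is a neutral ring of five atoms, C9, O3, C8, N1 and N2, in which O3 now bears two carbons and the formal charges on N1 and N2 are gone. For this reaction's class there is a card (the numbers of one class's reactions, counted together), made from 31 reactions that we computed ourselves; as drawn, each is a ring closure of an N-acyl nitrile imine to a 1,3,4-oxadiazole; without exception they start from a nitrile imine with a methoxycarbonyl group on the end nitrogen and a carbon group on the nitrile carbon. The setting: electronic energy, ωB97M-V/def2-TZVP//B3LYP-D3(BJ)/def2-SVP, the gas phase; a barrier is measured from the minimum at the reactant end of the path. Eight of ten barriers of the card lie between 6.4 kcal/mol and 7.9 kcal/mol; the median is 7.0 kcal/mol. Estimating each member by the median of all the others gives a mean absolute error of 0.6 kcal/mol, and 90% of the members come out within two kcal/mol. The card's estimate for this reaction, made without it, comes to 7.0 kcal/mol. The barrier that the calculation finds for this reaction is 10.6 kcal/mol. This reaction's barrier falls over the upper end of the span of eight of ten of the card's barriers. By 3.6 kcal/mol the estimate is too low: a miss larger than the card's mean error, 0.6 kcal/mol. At the saddle point, for C8-O3 the card's middle eight tenths run from 2.17 Å to 2.24 Å, the card's estimate is 2.23 Å, the calculated length 2.17 Å.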